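On the drawing, `CC(=O)OC[C@@H]1C(C)(C)[C@@H:3]2[N:5]=[N:2][C@H:9]1[CH:8]=[N:4]2>>CC(=O)OC[C@@H]1C(C)(C)[CH:3]=[N:4][CH:8]=[CH:9]1.[N:2]#[N:5]`, C3 bears one hydrogen and is joined to a ring carbon that carries two methyl groups. C9 bears one hydrogen and is joined to a ring carbon that carries an acetoxymethyl group, a methylene with the acetate ester on its oxygen. Those two unlabelled carbons are bonded to each other and make up one of three links between C3 and C9. The second link runs through the nitrogens: C3 is joined to N5, N5 is doubly bonded to N2, and N2 is joined to C9. The third link runs the other way: C9 is joined to C8, which bears one hydrogen, C8 is doubly bonded to N4, and N4 is joined to C3. Any two of the three links close a six-membered ring. In this step, the nitrogen link leaves the molecule: C9-N2 breaks, N5-C3 breaks, and no new bond forms between separate atoms. N2-N5 rises to a triple bond, giving free dinitrogen. In the ring that remains, C3-N4 rises to a double bond, C9-C8 rises to a double bond, and N4-C8 drops to a single bond. C3 is now an imine carbon and C9 an alkene carbon.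
49 reactions that we have computed ourselves make up a card (the numbers of one class's reactions, counted together) of this reaction's class: each is, as drawn, a retro-Diels-Alder loss of dinitrogen from the bridged adduct of an azine and an alkene or allene; without exception they start from the adduct of 3-methyl-1,2,4,5-tetrazine, pyridazine or a 1,2,4-triazine, and a monosubstituted alkene, an (E)-1,2-disubstituted alkene, a 1,1-disubstituted or trisubstituted alkene, or a cyclopropene; in all they have 14 to 17 non-hydrogen atoms. All energies here are electronic, at ωB97M-V/def2-TZVP//B3LYP-D3(BJ)/def2-SVP in the gas phase, and a barrier is measured from the minimum at the reactant end of the path. On the card the middle eight tenths of the barriers run from 9.3 kcal/mol to 12.3 kcal/mol, around a median of 11.2 kcal/mol. Estimating each member by the median of all the others gives a mean absolute error of 1.3 kcal/mol, and 88% of the members come out within two kcal/mol. For this reaction the estimate, the median of the other members, is 10.9 kcal/mol. Computed for this reaction itself, the barrier is 11.7 kcal/mol. That lies inside the span of the card's middle eight tenths. At 0.8 kcal/mol too low, the estimate's miss is smaller than the card's mean error of 1.3 kcal/mol. The card tells the two breaking bonds by their length: in each of its reactions the shorter one and the longer one; at the saddle point, the card has the shorter breaking bond (N5-C3 here) between 1.77 Å and 1.82 Å in eight of ten reactions and estimates 1.80 Å; calculated: 1.80 Å; the card has the longer breaking bond (C9-N2 here) between 1.81 Å and 1.86 Å in eight of ten reactions and estimates 1.83 Å; calculated: 1.87 Å.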